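I start with what is drawn. The step as written: `Cn1cc[n:9]c1.CCC[C@H:3](C)[Cl:6]>>CCC[C@@H:3](C)[n+:9]1ccn(C)c1.[Cl-:6]`. C3 carries a chlorine, a methyl group, a propyl chain and one hydrogen. So it is a secondary carbon. The other partner is a ring of five atoms holding two nitrogens. The methyl group sits on one of them. N9 is the other, with no substituent, and a ring carbon bearing hydrogen stands on each side of it.

Now I read off what changes. N9-C3 forms. C3-Cl6 breaks. Two neutral molecules go in, and a ring cation and a chloride anion come out. As drawn, from left to right, this step is a Menshutkin-type alkylation of an azine or azole at nitrogen by an alkyl halide.

How high should the climb be? The forecaster reasoned that the methyl and propyl groups on C3 would slow the approach of N9. It reasoned that they would also lend a little support to the positive charge building on C3. It thought chloride would be a moderate leaving group and N9 a moderate nucleophile. The forecaster expected the polar continuum to stabilise the partly charged transition state over the neutral partners. That should ease the climb.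

And the overall energy? The forecaster expected the ion pair products to gain still more from the continuum. It reasoned that the ring cation would spread its charge over the ring. The reaction should then run downhill, and the forecaster thought the energy release would stay limited. It argued that the continuum would solvate chloride only moderately and that the secondary alkyl group would slightly weaken the new bond.

I need a convention before any number. Energies are given in electronic energy at ωB97M-V/def2-TZVP//B3LYP-D3(BJ)/ma-def2-SVP (with p functions on hydrogen) in a conductor-like polarizable continuum model of acetonitrile and a barrier is counted from the separated molecules, unless something else is named; the geometries were optimised in that medium too. For this saddle point the calculation finds a 20.0 kcal/mol barrier above the separated molecules, in electronic energy at ωB97M-V/def2-TZVP//B3LYP-D3(BJ)/ma-def2-SVP (with p functions on hydrogen) in a conductor-like polarizable continuum model of acetonitrile. The blind forecast of 24.0 kcal/mol for the barrier in electronic energy above the separated molecules at ωB97M-V/def2-TZVP//B3LYP-D3(BJ)/ma-def2-SVP (with p functions on hydrogen) in a conductor-like polarizable continuum model of acetonitrile lies 4.0 kcal/mol over the calculated value.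

Now I ask where the count starts. The two partners also form a complex at the reactant end of the path. The same saddle point has a 24.2 kcal/mol barrier above the complex of the two partners, in electronic energy at ωB97M-V/def2-TZVP//B3LYP-D3(BJ)/ma-def2-SVP (with p functions on hydrogen) in a conductor-like polarizable continuum model of acetonitrile. I also want the gap between the two zeros. Counted from the complex of the two partners the barrier in electronic energy at B3LYP-D3(BJ)/ma-def2-SVP (with p functions on hydrogen) in a conductor-like polarizable continuum model of acetonitrile is 5.1 kcal/mol higher than counted from the separated molecules. One caution: in a basis of this size each partner borrows the other's basis functions once the two are close, which lowers the complex and the transition state by a few kcal/mol against the separated molecules (basis-set superposition).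

Next I keep the structures and change the method. One set of structures, the saddle point and the minima on both sides as optimised at B3LYP-D3(BJ)/ma-def2-SVP (with p functions on hydrogen), gives a barrier in electronic energy above the separated molecules in a conductor-like polarizable continuum model of acetonitrile of 12.7 kcal/mol at B3LYP-D3(BJ)/ma-def2-SVP (with p functions on hydrogen), 15.8 kcal/mol at B3LYP-D3(BJ)/def2-TZVP, 20.1 kcal/mol at ωB97X-D/def2-TZVP and 20.0 kcal/mol at ωB97M-V/def2-TZVP.

I turn to where the step leads. The path has a reaction energy that comes to -19.5 kcal/mol between the minima at the two ends of the path, in electronic energy at ωB97M-V/def2-TZVP//B3LYP-D3(BJ)/ma-def2-SVP (with p functions on hydrogen) in a conductor-like polarizable continuum model of acetonitrile. The same minima show a reaction energy that comes to -26.5 kcal/mol between the minima at the two ends of the path, in electronic energy at B3LYP-D3(BJ)/ma-def2-SVP (with p functions on hydrogen) in a conductor-like polarizable continuum model of acetonitrile. The calculation adds a reaction energy that comes to -16.3 kcal/mol between the separate, relaxed molecules of the two sides, in electronic energy at ωB97M-V/def2-TZVP//B3LYP-D3(BJ)/ma-def2-SVP (with p functions on hydrogen) in a conductor-like polarizable continuum model of acetonitrile. The blind forecast of -6.0 kcal/mol for the reaction energy in electronic energy between the separate, relaxed molecules of the two sides at ωB97M-V/def2-TZVP//B3LYP-D3(BJ)/ma-def2-SVP (with p functions on hydrogen) in a conductor-like polarizable continuum model of acetonitrile lies 10.3 kcal/mol over the calculated value.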